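`C[C:4]#[N+:3][N-:8][CH:5]=[O:6]`

As drawn, a methyl group sits on C4 and a hydrogen on C5, while N3, N8 and O6 bear their chain neighbours alone: `C[C:4]#[N+:3][N-:8][CH:5]=[O:6]>>C[c:4]1[n:3][n:8][cH:5][o:6]1`.

As drawn, from left to right, this step is a ring closure of an N-acyl nitrile imine to a 1,3,4-oxadiazole.

The reactant `C[C:4]#[N+:3][N-:8][CH:5]=[O:6]` is an open chain running C4, N3, N8, C5, O6, with the methyl carbon attached at the C4 end. C4 is joined to N3 by a triple bond, and N3 carries a formal positive charge. N8, the next atom along the chain, carries a formal negative charge and is joined by single bonds to N3 and to C5. C5 and O6 make up a formyl group, with C5-O6 drawn as a double bond. This formyl group is the acyl group of the reactant, and it is attached to N8 through C5. The hydrogen is the one substituent on C5 outside the chain.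

The product `C[c:4]1[n:3][n:8][cH:5][o:6]1` is drawn with no formal charges. It holds one five-membered ring. Read around that ring, the atoms are C4, N3, N8, C5 and O6, and O6 is bonded back to C4. The two nitrogens stand next to each other and carry no substituent. O6 stands between C4 and C5. The methyl group is still on C4, and the hydrogen is still on C5.

Between the labelled atoms, one new bond appears: C4-O6 forms, and it joins the two ends of the chain. Every connection of the reactant is still present in the product, so the drawings show no pair of atoms parting. The remaining changes are changes of bond order, read here with the product written in localised bonds. C4-N3, a triple bond in the reactant, drops to a double bond. C5-O6 drops to a single bond. N8-C5 rises to a double bond. The bond between the two nitrogens is written as a single bond at both ends of the step. The formal charges on N3 and N8 are gone in the product. O6 goes from one neighbour, C5, to two, C5 and C4. C4 goes from two neighbours, the methyl carbon and N3, to three, with O6 added. C5 keeps its three neighbours, the hydrogen, N8 and O6.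

A bond's progress is the share made of its change in Wiberg bond order from end to end of the path; the energies, electronic, in the gas phase, at B3LYP-D3(BJ)/def2-SVP, count from the minimum at the reactant end of the path. 7.0 kcal/mol is the barrier, -31.5 kcal/mol the reaction energy. The saddle point in numbers: C4-O6 2.33 Å (bond order 0.21). At the saddle point the forming bond has come 15% of its way; its class, 97 steps computed alike, has a median of 16%, with eight of ten from 15% to 17%: this step lies at the lower edge of that span, within a point of its end. Of these steps the half with a reaction energy of -31.8 kcal/mol or under has its saddle points at a median of 16%, the other half at 16%: within a point of each other: in this class the two halves do not part; this step is of the less downhill half. Beside two other classes computed alike, from the most downhill on, each with its median reaction energy and the median of how far the bonds have come at its saddle points: 177 steps of the kind an epoxidation of an alkene by a peracid (the Prilezhaev reaction): -53.6 kcal/mol, 27%; this step's own class, 97 steps: -31.8 kcal/mol, 16%; 386 steps of the kind a cheletropic loss of carbon monoxide from a cyclic ketone to a diene: +28.9 kcal/mol, 58%. A next step of this step's class has one point to allow for around the class's median: eight of ten or more of its steps keep within that. With the geometries unchanged, a better level, ωB97M-V/def2-TZVP, gives this step a reaction energy of -40.3 kcal/mol. At ωB97M-V/def2-TZVP the median reaction energy for this step's class would be about -41 kcal/mol in place of -31.8 kcal/mol.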